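In `FC(F)(F)[C:1]([CH:2]=[CH2:8])=[CH2:4].C[C:6](C=O)=[CH2:3]>>C[C@@:6]1(C=O)[CH2:4][C:1](C(F)(F)F)=[CH:2][CH2:8][CH2:3]1` two new carbon-carbon bonds have to be made, C8-C3 and C4-C6. Around them the drawing shifts the rest: C8-C2 drops to a single bond, C1-C4 drops to a single bond, C3-C6 drops to a single bond, and C2-C1 rises to a double bond. Every atom of both starting molecules ends up in the one product.

Look at the partners. The diene `FC(F)(F)[C:1]([CH:2]=[CH2:8])=[CH2:4]` offers its two ends, C4 and C8. The dienophile `C[C:6](C=O)=[CH2:3]` offers C3, a plain methylene end, and C6, which holds a methyl group and a formyl group. The product `C[C@:6]1(C=O)[CH2:3][CH2:8][CH:2]=[C:1](C(F)(F)F)[CH2:4]1` has a ring of six carbons with one double bond in it, C2-C1, and C6 now has four carbon neighbours. In each member the reacting atoms form a ring of six atoms at the transition state.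

The dienophile stays the same in all six reactions. What changes is the group on C1, an inner carbon of the diene. C1 is bonded directly to C4 and sits two bonds from C8. The two ends of the diene are therefore unlike as drawn: C4 has the group-bearing carbon as its neighbour, while C8 has C2, which carries a hydrogen. C8 meets C3 and C4 meets C6, so the drawing pairs the plain end of the diene with the plain end of the dienophile, and the end beside the group with the substituted carbon.

The six dienes are `[CH2:8]=[CH:2][C:1](=[CH2:4])C(F)(F)F` (trifluoromethyl), `[CH2:8]=[CH:2][C:1](=[CH2:4])OC` (methoxy), `[CH2:8]=[CH:2][C:1](=[CH2:4])F` (fluoro), `[CH2:8]=[CH:2][C:1](=[CH2:4])C` (methyl), `[CH2:8]=[CH:2][C:1](=[CH2:4])Cl` (chloro) and `[CH2:8]=[CH:2][C:1](=[CH2:4])Br` (bromo). By the atom attached to C1 they fall into three groups: carbon in the trifluoromethyl and methyl members, oxygen in the methoxy member, and a halogen atom in the fluoro, chloro and bromo members.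

Anyone choosing a diene from this set has two questions. How high is the climb for each member, and which other quantity changes along with it? Unless something else is named, barriers are counted from the separated molecules and given in electronic energy, in the gas phase, at ωB97M-V/def2-TZVP//B3LYP-D3(BJ)/def2-SVP.

Three pairs cover the six members. The trifluoromethyl and methoxy dienes make one pair: the barrier in electronic energy above the separated molecules at ωB97M-V/def2-TZVP//B3LYP-D3(BJ)/def2-SVP in the gas phase for the methoxy member, 21.2 kcal/mol, is higher than that for the trifluoromethyl member, 18.4 kcal/mol. Setting the fluoro diene against the methyl diene, the barrier in electronic energy above the separated molecules at ωB97M-V/def2-TZVP//B3LYP-D3(BJ)/def2-SVP in the gas phase for the fluoro member, 20.8 kcal/mol, is higher than that for the methyl member, 19.3 kcal/mol. That leaves the chloro and bromo dienes: the barrier in electronic energy above the separated molecules at ωB97M-V/def2-TZVP//B3LYP-D3(BJ)/def2-SVP in the gas phase for the chloro member, 20.2 kcal/mol, and that for the bromo member, 20.1 kcal/mol, are about the same. Across the series the calculation finds a range of 2.8 kcal/mol between the lowest and the highest value of the barrier in electronic energy above the separated molecules at ωB97M-V/def2-TZVP//B3LYP-D3(BJ)/def2-SVP in the gas phase in the series.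

Now the reaction energies, from the separate molecules to the ring. In rising order of the reaction energy in electronic energy between the separate, relaxed molecules of the two sides at ωB97M-V/def2-TZVP//B3LYP-D3(BJ)/def2-SVP in the gas phase: the trifluoromethyl member, -47.0 kcal/mol; the bromo member, -44.8 kcal/mol, and the chloro member, -44.6 kcal/mol, about the same; the methyl member, -43.5 kcal/mol, and the methoxy member, -43.4 kcal/mol, and the fluoro member, -43.3 kcal/mol, about the same. Does the reaction energy go along with the barrier here?

Among the six members, in every pair that differs in both, the lower barrier in electronic energy above the separated molecules at ωB97M-V/def2-TZVP//B3LYP-D3(BJ)/def2-SVP in the gas phase goes with the lower reaction energy between the separate, relaxed molecules of the two sides; in two further pairs the barrier differs though the reaction energy does not.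

Next, the two new bonds at the transition state. The charges are IAO charges and the bond orders are of Wiberg's kind, in the IAO basis, at B3LYP-D3(BJ)/def2-SVP. Do they form at one pace, or has one of them come further? In the trifluoromethyl reaction, at the transition state of the trifluoromethyl member, C8-C3 is further along than C4-C6. Turning to the bromo reaction, at the transition state of the bromo member, C4-C6 is less advanced than C8-C3. As for the place of the saddle point on the path, the transition state is early in all six members.

The actual distances come from the optimised structures, which have 2.09 Å for C8-C3 and 2.59 Å for C4-C6 at the transition state of the trifluoromethyl member, 2.00 Å for C8-C3 and 2.62 Å for C4-C6 at the transition state of the methoxy member and 2.01 Å for C8-C3 and 2.67 Å for C4-C6 at the transition state of the fluoro member. The other three members have 2.02 Å for C8-C3 and 2.65 Å for C4-C6 at the transition state of the methyl member, 2.05 Å for C8-C3 and 2.61 Å for C4-C6 at the transition state of the chloro member and 2.05 Å for C8-C3 and 2.61 Å for C4-C6 at the transition state of the bromo member. Does the C8-C3 distance at the transition state go along with the barrier?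

Among the six members, in every pair that differs in both, the lower barrier in electronic energy above the separated molecules at ωB97M-V/def2-TZVP//B3LYP-D3(BJ)/def2-SVP in the gas phase goes with the longer C8-C3 distance at the transition state; in two further pairs the barrier differs though that distance does not.

Now the charges. C4 is the diene end bonded to the carbon that carries the group, and it is the atom to read. The calculation puts -0.26 e on C4 at the transition state of the trifluoromethyl member, -0.35 e on C4 at the transition state of the methoxy member and -0.33 e on C4 at the transition state of the fluoro member. The remaining dienes give -0.28 e on C4 at the transition state of the methyl member, -0.29 e on C4 at the transition state of the chloro member and -0.28 e on C4 at the transition state of the bromo member. Does the charge on C4 at the transition state go along with the barrier?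

Among the six members, in every pair that differs in both, the lower barrier in electronic energy above the separated molecules at ωB97M-V/def2-TZVP//B3LYP-D3(BJ)/def2-SVP in the gas phase goes with the less negative charge on C4 at the transition state; in one further pair the barrier differs though that charge does not.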